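Look with me at the structures as drawn: `CCC(=O)/[C:7]([CH3:8])=[CH:2]/[CH:5]=[N:6]/C>>CCC(=O)[C:7](=[CH2:8])/[CH:2]=[CH:5]\[NH:6]C`. Which groups sit on the reacting atoms? On the left, C8 is a methyl carbon, and H8 is one of its hydrogens. That methyl group stands on C7, and C7 also carries the ketone group with its ethyl chain. At the far end of the chain, N6 bears a methyl group of its own and is double-bonded to C5. Count the atoms from C8 through C7, C2 and C5 to N6 and you reach five.

Now, what differs on the right? The former H8 stands on N6. So H8-N6 forms and H8-C8 breaks. What happens to the bonds in between? Read them off the drawing: C8-C7 rises to a double bond and C7-C2 drops to a single bond, while C2-C5 rises to a double bond and C5-N6 drops to a single bond. The step drawn here, read from left to right, is a [1,5] sigmatropic shift of hydrogen from a methyl group, cis to the imine carbon and facing the lone pair of nitrogen, to the nitrogen of a 1-azadiene, giving a dienamine.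

Where do the structures of the calculation come from? The saddle point and the minima on both sides were optimised at B3LYP-D3(BJ)/def2-SVP, and every other level here is a single point on those structures. Two questions are open for you. How high is the saddle point above the reactant, and how far does that number differ from level to level?

The level is B3LYP-D3(BJ)/def2-SVP in the gas phase, the energies are given in electronic energy and a barrier is counted from the reactant at its lowest located minimum, unless something else is named. The calculation gives this step a barrier that comes to 26.9 kcal/mol in electronic energy above the reactant at its lowest located minimum at B3LYP-D3(BJ)/def2-SVP in the gas phase. Beside it stands a 0.9 kcal/mol reaction energy in electronic energy between the reactant and the product, each at its lowest located minimum at B3LYP-D3(BJ)/def2-SVP in the gas phase.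

What happens when you change the level? Take PBE0-D3(BJ)/def2-SVP next. Here the step has a barrier that comes to 24.8 kcal/mol in electronic energy above the reactant at its lowest located minimum at PBE0-D3(BJ)/def2-SVP//B3LYP-D3(BJ)/def2-SVP in the gas phase. Its two ends are separated by a 0.2 kcal/mol reaction energy in electronic energy between the reactant and the product, each at its lowest located minimum at PBE0-D3(BJ)/def2-SVP//B3LYP-D3(BJ)/def2-SVP in the gas phase. And the shift? With B3LYP-D3(BJ)/def2-SVP as the reference, PBE0-D3(BJ)/def2-SVP//B3LYP-D3(BJ)/def2-SVP gives a barrier, counted from the reactant at its lowest located minimum, that is 2.1 kcal/mol lower, in electronic energy in the gas phase.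

One level remains, M06-2X/def2-TZVP. For the transfer of H8 from C8 to N6, the computed value is a barrier that comes to 31.1 kcal/mol in electronic energy above the reactant at its lowest located minimum at M06-2X/def2-TZVP//B3LYP-D3(BJ)/def2-SVP in the gas phase. Between the two ends of the step you now find a 4.1 kcal/mol reaction energy in electronic energy between the reactant and the product, each at its lowest located minimum at M06-2X/def2-TZVP//B3LYP-D3(BJ)/def2-SVP in the gas phase. Which way does this level lie from the geometry's own? With B3LYP-D3(BJ)/def2-SVP as the reference, M06-2X/def2-TZVP//B3LYP-D3(BJ)/def2-SVP gives a barrier, counted from the reactant at its lowest located minimum, that is 4.2 kcal/mol higher, in electronic energy in the gas phase.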